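Take a good look at the step on the board today: `CC(=O)[C:2](C)=[N+:3]=[N-:4].C[C:1]#[C:5]c1cccnc1>>CC(=O)[C@@:2]1(C)[N:3]=[N:4][C:1](C)=[C:5]1c1cccnc1`. What struck the forecaster on seeing it? The forecaster thought that the acetyl group on C2 would pull electron density out of the diazo unit and lower its frontier orbitals. It reasoned that the pyridine ring on C5 would leave the alkyne somewhat electron-poor as well. The forecaster judged that neither molecule would be strongly activated toward the other, and it expected only a moderate electronic drive.

As drawn, from left to right, this step is a 1,3-dipolar cycloaddition of a diazo compound to an alkyne. Partner A is `CC(=O)[C:2](C)=[N+:3]=[N-:4]`, which bears C2, N3 and N4, and partner B is `C[C:1]#[C:5]c1cccnc1`, which bears C1 and C5. Now read the drawing with me. C2 carries a methyl group and an acetyl group, C1 carries a methyl group, and C5 carries the pyridine ring. Two bonds form, C2-C5 and N4-C1, while C2-N3 drops to a single bond and C5-C1 drops from a triple to a double bond. The product has a five-membered ring made of C2, N3, N4, C1 and C5.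

What would all this cost? The forecaster expected the groups on both alkyne carbons and the two groups on C2 to add to the price. It inferred a figure for the barrier from these points, counted from the complex of the two partners.

And what would the transition state look like? The forecaster reasoned that the carbon end of the diazo group was the more nucleophilic end, so C2-C5 should be the more advanced of the forming bonds. N4-C1 would involve the softer terminal nitrogen, and it should stay the longer of the two. The forecaster judged that both distances would lie between van der Waals contact and final bond lengths. It concluded that the transition state would be central.

Now let us turn to the calculation. The path has a single stage. One convention comes in here: what follows is electronic energy at ωB97M-V/def2-TZVP on geometries from B3LYP-D3(BJ)/def2-SVP in the gas phase, with each barrier counted from the complex of the two partners, wherever nothing else is named. How high is the climb? One set of structures, the saddle point and the minima on both sides as optimised at B3LYP-D3(BJ)/def2-SVP, gives a barrier in electronic energy above the complex of the two partners in the gas phase of 23.0 kcal/mol at B3LYP-D3(BJ)/def2-SVP, 22.2 kcal/mol at B3LYP-D3(BJ)/6-31G(d), 24.9 kcal/mol at M06-2X/6-31G(d), 23.2 kcal/mol at PBE0-D3(BJ)/def2-TZVP and 25.0 kcal/mol at ωB97M-V/def2-TZVP. The blind forecast of 22.0 kcal/mol for the barrier in electronic energy above the complex of the two partners at ωB97M-V/def2-TZVP//B3LYP-D3(BJ)/def2-SVP in the gas phase lies 3.0 kcal/mol under the calculated value.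

Where does the energy go? The electronic distortion energy of partner A at B3LYP-D3(BJ)/def2-SVP in the gas phase, 21.2 kcal/mol, is larger than that of partner B, 12.9 kcal/mol. Opposite those two costs stands an electronic interaction energy of -20.5 kcal/mol between the two distorted partners at the transition state at B3LYP-D3(BJ)/def2-SVP in the gas phase. Over the whole step, the calculation arrives at a -41.6 kcal/mol reaction energy in electronic energy between the minima at the two ends of the path at ωB97M-V/def2-TZVP//B3LYP-D3(BJ)/def2-SVP in the gas phase.

Next, look at the saddle point itself, where the reacting atoms form a ring of five and the carbonyl of the acetyl group is s-trans to the C2-N3 bond. The optimised structure has C2-C5 at 2.34 Å at the transition state. The forecast of 2.25 Å for C2-C5 is 0.09 Å shorter than the calculated value and counts as a hit. On the nitrogen side, the same structure shows N4-C1 at 2.11 Å. As for that second distance, the forecast of 2.45 Å for N4-C1 is 0.34 Å longer than the calculated value. For comparison, take the end of the path, with C2-C5 at 1.51 Å at the product end of the path and N4-C1 at 1.42 Å.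

A second convention is needed now: bond orders are Wiberg bond orders in the IAO basis, at B3LYP-D3(BJ)/def2-SVP. How far have the two new bonds come? The computed structure has C2-C5 with a bond order of 0.25 at the transition state and N4-C1 with a bond order of 0.34. Of the bonds already present in the partners, it carries C2-N3 with a bond order of 1.24, C5-C1 with a bond order of 2.38 and N3-N4 with a bond order of 2.24. C2-C5 stands at 25% of its change in bond order, and N4-C1 stands at 31% of its change in bond order. The forecast that C2-C5 would be the more advanced bond and N4-C1 the longer one does not hold. The two forming bonds have made 28% of their change in bond order on average. The blind forecast that the transition state would be central does not hold: the transition state is early.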